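`O=c1o[cH:8][cH:6][cH:1][cH:9]1.Cc1ccc([CH:7]=[CH2:3])cc1>>Cc1ccc([C@H:7]2[C@@H:9]3C(=O)O[C@@H:8]([CH:6]=[CH:1]3)[CH2:3]2)cc1`

`O=c1o[cH:8][cH:6][cH:1][cH:9]1.N#CC[CH:7]=[CH2:3]>>N#CC[C@H:7]1[C@@H:9]2C(=O)O[C@@H:8]([CH:6]=[CH:1]2)[CH2:3]1`

Taken from left to right as drawn, the one reaction is a Diels-Alder reaction of a 2-pyrone with an alkene and so is the other.

What stays the same in the 4-methylphenyl member and the cyanomethyl member is the pyrone on the left-hand side and the set of bond changes. In that ring, C8 carries the ring oxygen, C9 carries the carbonyl carbon, and C6 and C1 stand between them. The second molecule on the left-hand side of each reaction is a monosubstituted alkene, with an unsubstituted methylene end at C3 and the group at C7. The right-hand side of each reaction is one bicyclic lactone, in which the carbonyl carbon and the ring oxygen form a bridge between C9 and C8. Two bonds form: C9-C7 and C8-C3. No drawn bond breaks. C7-C3 drops to a single bond, C9-C1 drops to a single bond and C6-C8 drops to a single bond, while C1-C6 rises to a double bond. The one group changed is the group on C7. In the 4-methylphenyl member, C7 carries a 4-methylphenyl group, bonded through a ring carbon; in the cyanomethyl member, it carries a cyanomethyl group, bonded through its methylene carbon, with the cyano group one atom removed from C7. On each side the group stands on C7, an atom whose bonds change.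

Reaction energies are ranked with their signs, the more negative being the lower, and not ranked at 1.0 kcal/mol or less apart; a reaction energy is, for both members, the difference between the separate, relaxed molecules of the two sides, left-hand side subtracted from right-hand side; gas phase and electronic energy are common to the four reaction energies; the structures of reactants and products were optimised once, at B3LYP-D3(BJ)/def2-SVP, and both levels use them.

At M06-2X/def2-TZVP the 4-methylphenyl member shows a reaction energy of -25.1 kcal/mol, the cyanomethyl member one of -27.6 kcal/mol: the cyanomethyl member is lower in reaction energy by 2.5 kcal/mol.

The 4-methylphenyl member's reaction energy at ωB97M-V/def2-TZVP amounts to -29.1 kcal/mol, the cyanomethyl member's to -30.9 kcal/mol: a difference of 1.8 kcal/mol, and the cyanomethyl member lies lower.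

Subtracting the 4-methylphenyl member's reaction energy from the cyanomethyl member's gives the energy of a formal exchange: the cyanomethyl member's reaction forwards, the 4-methylphenyl member's backwards.

On going from M06-2X/def2-TZVP to ωB97M-V/def2-TZVP the reaction energy of the 4-methylphenyl member shifts by -4.0 kcal/mol, the one of the cyanomethyl member by -3.3 kcal/mol; the difference between the two changes by 0.7 kcal/mol, from -2.5 kcal/mol to -1.8 kcal/mol.

The count for this class covers 178 pairs built from 125 reactions: 0.3 kcal/mol is the median size of a difference's change, 3.9 kcal/mol that of a reaction energy's shift; in eight pairs out of ten the change is 0.5 kcal/mol or less; 116 pairs can be ranked at M06-2X/def2-TZVP, and at ωB97M-V/def2-TZVP the ranking is unchanged in 104, reversed in none and lost, as too close, in 12; that count includes this pair.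

In the case of one more pair from this class, the difference at ωB97M-V/def2-TZVP can be put equal to the one at M06-2X/def2-TZVP, a rule that is off by 0.5 kcal/mol or less eight times out of ten; the ranking is kept in 104 of 116 ranked pairs; single reaction energies are shifted at least twice as much, 3.9 kcal/mol against 0.3 kcal/mol in the median; the counts compare one setting with the other and give no verdict on either level.

Carried over unchanged, this pair's difference would be off by 0.7 kcal/mol, outside the 0.5 kcal/mol allowed; the ranking is the same both times: the cyanomethyl member lies lower at M06-2X/def2-TZVP and at ωB97M-V/def2-TZVP.

How often such an estimate holds was counted on some computed cases of the class; for further cases it may hold less often.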